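Exam question: for the ring closure `C[C:2](=[C:3](N)N)/[C:9](O)=[CH:6]\C>>C[C:2]1=[C:9](O)[CH:6](C)[C:3]1(N)N`, what path does the step take, where does its transition state lie, and how high is its barrier?

Answer. One bond has to be made, C3-C6, and none has to be broken outright. Three further bonds change their order: C9-C6 drops to a single bond, C3-C2 drops to a single bond, and C9-C2 rises to a double bond.

Read off the reactant, C3 carries two amino groups and is doubly bonded to C2, which carries a methyl group. C2 is singly bonded to C9, which carries a hydroxyl group and is doubly bonded to C6, and C6 carries a hydrogen and a methyl group. The four carbons C3, C2, C9 and C6 thus form an open chain with a double bond at each end, and the new bond joins the two terminal atoms of that chain. The amino groups stay on C3, the hydroxyl group stays on C9, and the methyl groups stay on C2 and C6. The product as drawn holds a four-membered ring. Its atoms are C2, C9, C6 and C3, with the double bond now between C2 and C9.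

Three things are open. How many stages does the path have? Where along the stretch in which the bonds change does the transition state stand? And how high do the top of the path and the product end lie, measured from the reactant end?

Answering these needs two conventions. What follows is electronic energy at B3LYP-D3(BJ)/def2-SVP in the gas phase wherever nothing else is named, with each barrier counted from the minimum at the reactant end of the path. By bond order is meant the Wiberg bond order in the IAO basis.

The atoms to watch along the path are C3 and C6, the two atoms of the new bond. In the calculation, at 23% of the stretch of the path in which the bonds change the electronic energy at B3LYP-D3(BJ)/def2-SVP in the gas phase is 32.7 kcal/mol above the minimum at the reactant end of the path, with C3-C6 at 2.63 Å (bond order 0.14).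

Next, look for the top of the path. In the calculation, the transition state comes at 57% of the stretch of the path in which the bonds change, and judged by how far the bond changes have come, the transition state is central. As for the number of stages, the path runs in one stage.

How high is the top? The climb to the transition state comes out as a barrier of 40.8 kcal/mol in electronic energy above the minimum at the reactant end of the path at B3LYP-D3(BJ)/def2-SVP in the gas phase. Beside it stands a barrier of 42.5 kcal/mol in electronic energy above the minimum at the reactant end of the path at ωB97M-V/def2-TZVP//B3LYP-D3(BJ)/def2-SVP in the gas phase.

Now back to the new bond: at which place in the stretch does C3-C6 reach its midpoint? C3-C6 is half changed at 62% of the stretch of the path in which the bonds change.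

The close of the stretch remains to be looked at, with the same two atoms in view. Computed there, at 100% of the stretch of the path in which the bonds change the electronic energy at B3LYP-D3(BJ)/def2-SVP in the gas phase is 23.9 kcal/mol above the minimum at the reactant end of the path, with C3-C6 at 1.69 Å (bond order 0.85). At 100% of that stretch the path is not yet at its end: the energy there lies 8.6 kcal/mol above the minimum at the product end of the path. The calculation finds a reaction energy of 15.3 kcal/mol in electronic energy between the minima at the two ends of the path at B3LYP-D3(BJ)/def2-SVP in the gas phase.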